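`[CH3:3][OH:6].C/[N:7]=[CH:4]/c1cccc(OC(F)(F)F)c1`

Which of the bonds H3-C4, H6-N7, H3-C3 and O6-H6 form and which break in the step `[CH3:3][OH:6].C/[N:7]=[CH:4]/c1cccc(OC(F)(F)F)c1>>[CH2:3]=[O:6].C[NH:7][CH2:4]c1cccc(OC(F)(F)F)c1`, and what stands at the reacting atoms?

The step drawn here, read from left to right, is an uncatalysed transfer of two hydrogens from an alcohol to an imine.

H3-C3 breaks and H3-C4 forms: H3 passes from the carbon C3 to the carbon C4. O6-H6 breaks and H6-N7 forms: H6 passes from the oxygen O6 to the nitrogen N7. The two hydrogens leave the neighbouring atoms C3 and O6 of one molecule and end on the neighbouring atoms C4 and N7 of the other.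

The alcohol is methanol, in which C3 carries H3 and O6, and O6 carries H6. The imine has a methyl group on N7, and C4 carries a hydrogen and a benzene ring. That ring bears a trifluoromethoxy group meta to the ring carbon bonded to C4. C3-O6 rises to a double bond, and methanol becomes formaldehyde, in which O6 carries no hydrogen. C4-N7 drops to a single bond, and the imine becomes an amine. In that amine, N7 bears the former H6, the methyl group and C4, while C4 is a methylene carbon carrying the former H3, its own hydrogen, the ring and N7. None of the four molecules carries a formal charge as drawn.

The geometries are those optimised in the gas phase, and a solvent model enters by single-point energies on them; every barrier here is an electronic energy at B3LYP-D3(BJ)/def2-SVP; a barrier is counted from the separated molecules. In the gas phase this step's barrier is 21.4 kcal/mol; in a conductor-like polarizable continuum model of toluene it is 22.1 kcal/mol; that makes a shift of +0.7 kcal/mol. Across the 167 steps counted in this class, the barrier shifts by a median of +0.8 kcal/mol, in eight of ten steps by +0.4 kcal/mol to +1.1 kcal/mol; this step is one of the counted; it lies within that span. As for a further step of this class, the class's rule gives that step's barrier in the conductor-like model of toluene as the one in the gas phase plus 0.8 kcal/mol, plus or minus 0.4 kcal/mol, the span's greatest distance from the median; that margin is on the change of medium alone. Worked through for this step, 21.4 kcal/mol plus 0.8 kcal/mol equals 22.2 kcal/mol, beside 22.1 kcal/mol computed in the conductor-like model of toluene, so that 0.1 kcal/mol lies between the two, inside the margin; with nothing added the gap would be 0.7 kcal/mol. With the geometries unchanged, a better level, ωB97M-V/def2-TZVP, gives this step a gas-phase barrier of 32.0 kcal/mol.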